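I start with what is drawn. The diene is `Cl/[CH:3]=[CH:7]/[CH:6]=[CH2:1]`. Chlorine sits on C3, one terminus; the other terminus, C1, is a plain methylene end. The inner carbons are C7 and C6. The partner is `O=C1CC[CH:8]=[C:2]1Br`, a ring of five atoms. C2 bears the bromine and is bonded to the carbonyl carbon. C8 bears a hydrogen and is bonded to a ring methylene.

Now the fork. Two ways to pair the ends. In the ortho pairing, C1-C8 forms and C3-C2 forms, and chlorine and bromine end up on adjacent carbons. In the meta pairing, C1-C2 forms and C3-C8 forms. Each pairing comes in an endo and an exo shape. That makes four paths, each through a ring of six reacting atoms. In every one C6-C7 rises to a double bond, while C1-C6, C7-C3 and the C2-C8 bond each drop to a single bond. One example, the endo ortho path: `Cl/[CH:3]=[CH:7]/[CH:6]=[CH2:1].O=C1CC[CH:8]=[C:2]1Br>>O=C1CC[C@@H:8]2[CH2:1][CH:6]=[CH:7][C@H:3](Cl)[C@:2]12Br`.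

What would one guess from the structures alone? The forecaster reasoned that the carbonyl group should make C8 the end that is attacked by the diene. It thought that the chlorine should act as a lone-pair donor and should make C1 the attacking terminus. The forecaster judged that this pairing of C1 with C8 would put both ortho barriers below both meta barriers. Within each pairing the forecaster expected that endo would lie below exo, and that this split would be the smaller of the two.

I need a convention before any energy: unless something else is named, an energy here is an electronic energy at ωB97M-V/def2-TZVP on geometries from B3LYP-D3(BJ)/def2-SVP in the gas phase, and a barrier is counted from the separated molecules. On the ranking, the blind forecast that the barriers would rise in the order the endo ortho path, the exo ortho path, the endo meta path and the exo meta path does not hold: in rising order of the barrier in electronic energy above the separated molecules at ωB97M-V/def2-TZVP//B3LYP-D3(BJ)/def2-SVP in the gas phase: the endo ortho path, 19.1 kcal/mol, and the endo meta path, 19.4 kcal/mol, about the same; the exo meta path, 21.5 kcal/mol, and the exo ortho path, 21.5 kcal/mol, about the same.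

Next I walk to each saddle point. For the bonds I note that the bond orders are of Wiberg's kind, in the IAO basis, at B3LYP-D3(BJ)/def2-SVP.

Endo ortho. The optimised structure has lengths of 1.98 Å for C1-C8 and 2.68 Å for C3-C2 at the transition state of the endo ortho path. In bond order, C1-C8 has made 50% of its change in bond order, and C3-C2 has made 18% of its change in bond order.

Exo meta. Here C1-C2 at the transition state of the exo meta path, 2.34 Å, is longer than C3-C8, 2.15 Å. I add that C1-C2 has made 30% of its change in bond order at the transition state of the exo meta path, and C3-C8 has made 42% of its change in bond order.

Exo ortho. I find that C1-C8 at the transition state of the exo ortho path, 2.01 Å, is shorter than C3-C2, 2.59 Å. As for the sequence, C1-C8 is further along than C3-C2 at the transition state of the exo ortho path.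

Endo meta. In the calculation, C1-C2 at the transition state of the endo meta path, 2.38 Å, is longer than C3-C8, 2.10 Å. And C3-C8 is further along than C1-C2 at the transition state of the endo meta path.

One thing the four share: the transition state is early in all four paths.

Does the reaction energy go along with the barrier here?

Among the four paths, in two of the three pairs that differ in both, the lower barrier in electronic energy above the separated molecules at ωB97M-V/def2-TZVP//B3LYP-D3(BJ)/def2-SVP in the gas phase goes with the higher reaction energy between the separate, relaxed molecules of the two sides, in the other one with the lower: the two do not go one way together; in one further pair the barrier differs though the reaction energy does not.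

Back to the gaps between the paths. The whole set spans a range of 2.4 kcal/mol between the lowest and the highest value of the barrier in electronic energy above the separated molecules at ωB97M-V/def2-TZVP//B3LYP-D3(BJ)/def2-SVP in the gas phase in the series. Across the endo and exo shapes of the ortho pairing, the barrier in electronic energy above the separated molecules at ωB97M-V/def2-TZVP//B3LYP-D3(BJ)/def2-SVP in the gas phase of the endo ortho path lies 2.4 kcal/mol below that of the exo ortho path. For the two endo paths, the barrier in electronic energy above the separated molecules at ωB97M-V/def2-TZVP//B3LYP-D3(BJ)/def2-SVP in the gas phase of the endo ortho path and that of the endo meta path lie 0.3 kcal/mol apart, which counts as about the same. I commit to this much: the endo ortho path and the endo meta path lie too close to name a winner.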